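The trifluoromethyl member: `C[C:1]1=[CH:11][C@H:5]2[C:10](=O)[O:7][C@@H:9]1[CH:6]=[C:2]2C(F)(F)F>>C[c:1]1[cH:11][cH:5][c:2](C(F)(F)F)[cH:6][cH:9]1.O=[C:10]=[O:7]`. The tert-butyl member: `CC(C)(C)[C:2]1=[CH:6][C@H:9]2[C:1](C)=[CH:11][C@@H:5]1[C:10](=O)[O:7]2>>CC(C)(C)[c:2]1[cH:5][cH:11][c:1](C)[cH:9][cH:6]1.O=[C:10]=[O:7]`. The two reactions drawn here belong to one class: read from left to right, each is a retro-Diels-Alder loss of carbon dioxide from the bicyclic adduct of a 2-pyrone and an alkyne.

What stays the same in both: the atom labels, the skeleton and the two bonds that break. Each reactant is a bicycle with bridgeheads C5 and C9, joined by three bridges of two atoms each. One bridge is C11 and C1, with a double bond between them and a methyl group on C1. The second is C2 and C6, also joined by a double bond. The third is the lactone unit: C10 bears the carbonyl oxygen and is bonded to O7. The two carbon bridges and the two bridgeheads make up a six-membered carbon ring. In both reactions C5-C10 breaks and C9-O7 breaks, which cuts the lactone bridge out of the bicycle; no bond forms between atoms that were apart. C10, O7 and the carbonyl oxygen end as carbon dioxide. The six-membered carbon ring stays and ends as a benzene ring, with the methyl group on C1 and the varied group on C2, para to each other. That group is the one change: the trifluoromethyl member has a trifluoromethyl group on C2, the tert-butyl member a tert-butyl group there. C2 itself has no bond that breaks. It is bonded directly to C5: the group sits next to an atom that loses a bond.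

The level and the medium stay the same throughout: B3LYP-D3(BJ)/def2-SVP, in the gas phase; the zero of both barriers is the reactant at its lowest located minimum; no structure is optimised anew for the other kind of energy: geometries and harmonic frequencies are those of B3LYP-D3(BJ)/def2-SVP; two barriers that lie 1.0 kcal/mol or less apart count as too close to call; 298.15 K and 1 atm, ideal gas, are the conditions of the free energies. The trifluoromethyl member comes to a barrier of 16.1 kcal/mol in electronic energy, the tert-butyl member to one of 14.7 kcal/mol: the tert-butyl member has the lower barrier, by 1.4 kcal/mol. The trifluoromethyl member's barrier stands at 13.9 kcal/mol and the tert-butyl member's at 13.0 kcal/mol in free energy; at 0.9 kcal/mol apart the two are too close to call. The barriers move by -2.2 kcal/mol for the trifluoromethyl member and by -1.7 kcal/mol for the tert-butyl member between electronic energy and free energy; the tert-butyl member's barrier less the trifluoromethyl member's makes a gap of -1.4 kcal/mol before the change and of -0.9 kcal/mol after, a move of 0.5 kcal/mol. Across 329 counted pairs of 247 reactions in this class, the sizes of the moves have these medians: 1.9 kcal/mol for a barrier, 0.2 kcal/mol for a gap; for eight of ten gaps the move is 0.4 kcal/mol or less; 129 of the pairs have a gap that is called in electronic energy: in free energy the order is kept in 103 of these, turned round in none and too close to call in 26; the class's count takes in this pair too. Should a further pair of this class come up, the gap in free energy is estimated as the gap in electronic energy, plus or minus 0.4 kcal/mol in eight cases of ten; a barrier by itself moves by 1.9 kcal/mol in the median, at least twice as far as a gap (0.2 kcal/mol); how true the harmonic treatment is lies outside these numbers. For this pair the gap's move is 0.5 kcal/mol: beyond the 0.4 kcal/mol that covers eight cases of ten; the order of the two is called in electronic energy and too close to call in free energy.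

How often such an estimate holds was counted on some computed cases of the class; for further cases it may hold less often.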